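The forecaster could see the structures, the bonds that change, the level, the medium and the question asked, and it could see no number of the calculation. The reaction as drawn is `c1cncc([C:7]([CH:5]=[C:2]=[O:4])=[O:9])c1.FC(F)(F)[CH:1]=[O:10]>>FC(F)(F)[C@@H:1]1[O:9][C:7](c2cccnc2)=[CH:5][C:2](=[O:4])[O:10]1`. As drawn, from left to right, this step is a [4+2] cycloaddition of an alpha-oxoketene with a carbonyl compound to a 1,3-dioxin-4-one. Partner A is `[O:4]=[C:2]=[CH:5][C:7](=[O:9])c1cccnc1`, which bears C2, O4, C5, C7 and O9, and partner B is `[O:10]=[CH:1]C(F)(F)F`, which bears C1 and O10. In partner A, C7 carries O9 by a double bond, and it also carries the pyridine ring and C5. C5 is double-bonded to C2, the central carbon of the ketene group, and C2 is double-bonded to O4. In partner B, C1 carries O10 by a double bond, and it also bears the trifluoromethyl group. Two bonds form, O9-C1 and C2-O10. As drawn, C7-C5 rises to a double bond, while O9-C7, C5-C2 and C1-O10 each drop to a single bond. The drawn product holds a six-membered ring with an exocyclic carbonyl group.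

The forecaster reasoned that the atoms meeting would be alternately nucleophilic and electrophilic. It pictured the lone pair of O10 pushing into the empty in-plane orbital of C2, while the lone pair of O9 would reach toward C1. The forecaster reasoned that the free energy cost would come mainly from bringing the two molecules together. The trifluoromethyl group was thought to make C1 strongly electrophilic, so that O9 could approach it closely. The same group should weaken O10 as a donor, which should hold back C2-O10. The pyridine ring should conjugate with the chain from O9 to C2 and slightly ease the approach. The forecaster concluded that C2-O10 should be the shorter of the two partial bonds. Both should stand well along toward their product values yet remain incomplete, so the transition state should sit in the middle of the path.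

In the calculation, the path runs in one stage. The bond from O9 to C1 ends with an O9-C1 distance of 1.41 Å at the product end of the path. At the transition state the optimised structure has an O9-C1 distance of 2.02 Å at the transition state; the forecast of 2.15 Å for O9-C1 was 0.13 Å too long, which counts as a hit. The bond from C2 to O10 ends with a C2-O10 distance of 1.39 Å at the product end of the path. Its partial form in the same optimised structure shows a C2-O10 distance of 2.13 Å at the transition state. The forecast of 1.90 Å for C2-O10 was 0.23 Å too short. Set side by side, O9-C1 at the transition state, 2.02 Å, is shorter than C2-O10, 2.13 Å. The forecast that C2-O10 would be the shorter partial bond does not hold.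

Distances alone leave open how much of each bond has changed. The bond orders are of Wiberg's kind, in the IAO basis and the charges are IAO charges, at B3LYP-D3(BJ)/def2-SVP. The two new bonds appear with an O9-C1 bond order of 0.26 at the transition state and a C2-O10 bond order of 0.18. Along the chain from O9 to C2, the transition state has an O9-C7 bond order of 1.55, a C7-C5 bond order of 1.21 and a C5-C2 bond order of 1.45. The two carbonyl bonds at the ends show an O4-C2 bond order of 2.10 and a C1-O10 bond order of 1.68. O9-C1 has covered 25% of the way to its product bond order, and C2-O10 has covered 18% of the way to its product bond order. The two forming bonds have made 21% of their change in bond order on average, with a synchronicity of 0.84 at the transition state. On the place of the saddle point along the path, the blind forecast that the transition state would be central does not hold: the transition state is early.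

The charges of the reacting atoms can be read in pairs. For the acyl oxygen the calculation sets a charge of -0.48 e on O9 at the reactant end of the path beside a charge of -0.42 e on O9 at the transition state. For the aldehyde oxygen the pair is a charge of -0.35 e on O10 at the reactant end of the path and a charge of -0.42 e on O10 at the transition state. The ketene carbon has a charge of 0.52 e on C2 at the reactant end of the path and a charge of 0.51 e on C2 at the transition state. The aldehyde carbon has a charge of 0.23 e on C1 at the reactant end of the path and a charge of 0.24 e on C1 at the transition state. Between the frontier orbitals of the separate partners, the gap from the HOMO of partner A to the LUMO of partner B at B3LYP-D3(BJ)/def2-SVP, 5.0 eV, is smaller than the gap from the HOMO of partner B to the LUMO of partner A at B3LYP-D3(BJ)/def2-SVP, 6.1 eV.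

Energies remain. Unless something else is named, an energy here is a free energy (low modes after Grimme, 1 M) at ωB97X-D/def2-SVP on geometries from B3LYP-D3(BJ)/def2-SVP in the gas phase, and a barrier is counted from the separated molecules. Between the two sides of the step the calculation places a -20.1 kcal/mol reaction energy in free energy (low modes after Grimme, 1 M) between the separate, relaxed molecules of the two sides at ωB97X-D/def2-SVP//B3LYP-D3(BJ)/def2-SVP in the gas phase. Two further calculations ask what a surrounding medium does to the climb. Going from the gas phase to the SMD (solvation model based on density) continuum model of toluene at B3LYP-D3(BJ)/def2-SVP, in electronic energy, raises the barrier, counted from the separated molecules, by 1.3 kcal/mol. Going from the gas phase to the SMD (solvation model based on density) continuum model of acetonitrile at B3LYP-D3(BJ)/def2-SVP, in electronic energy, raises the barrier, counted from the separated molecules, by 2.0 kcal/mol. For the height of the barrier itself, with the saddle point and the minima on both sides kept as optimised at B3LYP-D3(BJ)/def2-SVP, the barrier in free energy (low modes after Grimme, 1 M) above the separated molecules in the gas phase comes to 10.6 kcal/mol at B3LYP-D3(BJ)/def2-SVP, 15.1 kcal/mol at B3LYP-D3(BJ)/def2-TZVP, 10.4 kcal/mol at PBE0-D3(BJ)/def2-SVP, 19.0 kcal/mol at ωB97X-D/def2-TZVP and 14.7 kcal/mol at ωB97X-D/def2-SVP. The blind forecast of 16.0 kcal/mol for the barrier in free energy (low modes after Grimme, 1 M) above the separated molecules at ωB97X-D/def2-SVP//B3LYP-D3(BJ)/def2-SVP in the gas phase was 1.3 kcal/mol too high, which counts as a hit.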